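`C[N+:7]([C-:2](c1c(F)c(F)c(F)c(F)c1F)[CH:9]=[CH2:6])=[CH2:1]`

A pentafluorophenyl ring and a vinyl group both sit on C2, and N7 next to it carries a methyl group and a methylene group, in the reaction as drawn: `C[N+:7]([C-:2](c1c(F)c(F)c(F)c(F)c1F)[CH:9]=[CH2:6])=[CH2:1]>>C[N:7]1[C:2](c2c(F)c(F)c(F)c(F)c2F)=[CH:9][CH2:6][CH2:1]1`. The step drawn here, read from left to right, is a 1,5-electrocyclisation of a C-vinyl azomethine ylide.

What does the reactant look like along its reacting atoms? They form an open chain of five: C1, N7, C2, C9 and C6. N7 bears the formal positive charge, a methyl group and a double bond to C1. C2 bears the formal negative charge and stands between N7 and C9, with the pentafluorophenyl ring as its third substituent. Fluorine occupies all five free positions of that ring, so both positions flanking the bond to C2 carry fluorine. C9 bears one hydrogen and a double bond to C6.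

What stands at the two ends of that chain? C1 and C6 are both methylene ends, each with two hydrogens and with no other substituent.

Which bonds change? C1-C6 forms between those two ends, and it is the one new bond; none breaks. N7-C1 drops to a single bond, C9-C6 drops to a single bond, and C2-C9 rises to a double bond.

What is new in the product? A five-membered ring, closed by C1-C6, holds N7, C2, C9, C6 and C1. C2 now bears the pentafluorophenyl ring and a double bond within the new ring. N7 bears the methyl group and has three single bonds, and the formal charges are gone.

Electronic energies in the gas phase, barriers from the reactant at its lowest located minimum; both levels on geometries from B3LYP-D3(BJ)/def2-SVP.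

This step's barrier is 12.2 kcal/mol at B3LYP/def2-SVP and 12.3 kcal/mol at B3LYP-D3(BJ)/def2-SVP: it moves by +0.1 kcal/mol. In its class, 49 steps computed alike, the same change comes to -0.5 kcal/mol in the median and to between -1.0 kcal/mol and +0.1 kcal/mol in eight of ten: this step lies at the upper edge of that span. The class's median move, -0.5 kcal/mol, is small: what counts on a next step of this class computed alike is the allowance: the barrier at B3LYP/def2-SVP with the median added came within 0.6 kcal/mol of the barrier at B3LYP-D3(BJ)/def2-SVP in eight of ten or more of these steps. On this step itself 12.2 kcal/mol with the median added gives 11.7 kcal/mol, 0.6 kcal/mol from the 12.3 kcal/mol at B3LYP-D3(BJ)/def2-SVP: within that allowance; taken as it is, the barrier at B3LYP/def2-SVP misses that at B3LYP-D3(BJ)/def2-SVP by 0.1 kcal/mol; this step is one of the 49 steps counted.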